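`[H]/N=[C:6](\[C:9]#[N:7])[O:1]CC`

Look at the bonds that have to change. O1-N7 forms, and O1-C6 breaks. So the ethoxy oxygen leaves the imine carbon C6 and ends up on the nitrogen of the cyano group, two atoms further along the chain. Here is the whole step with its labels: `[H]/N=[C:6](\[C:9]#[N:7])[O:1]CC>>CC[O:1][N:7]=[C:9]=[C:6]=N`.

What goes along with that move? In the reactant `[H]/N=[C:6](\[C:9]#[N:7])[O:1]CC` the cyano group is drawn with a triple bond, and C9-N7 drops to a double bond. The single bond C6-C9 rises to a double bond. The product `CC[O:1][N:7]=[C:9]=[C:6]=N` is therefore drawn as a chain of three double bonds in a row, with the ethoxy group at the N7 end.

Which atoms take part at the saddle point? O1, C6, C9 and N7, and there the reacting atoms form a ring of four atoms. The saddle point and the minima on both sides of it were optimised at B3LYP-D3(BJ)/def2-SVP in the gas phase; every other level you will meet today is a single point on those geometries.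

Now you can put the questions. How high is the barrier for moving the oxygen across? How much does that number move when the dispersion term is left out, and how much when both the functional and the basis set are changed? Before any energy, note the convention: unless something else is named, an energy here is an electronic energy at B3LYP-D3(BJ)/def2-SVP in the gas phase, and a barrier is counted from the minimum at the reactant end of the path.

Take the barriers one level after another. The calculation gives a barrier of 100.6 kcal/mol in electronic energy above the minimum at the reactant end of the path at B3LYP-D3(BJ)/def2-SVP in the gas phase. For the same functional alone it gives a barrier of 100.2 kcal/mol in electronic energy above the minimum at the reactant end of the path at B3LYP/def2-SVP//B3LYP-D3(BJ)/def2-SVP in the gas phase. With the other functional and basis set it gives a barrier of 112.3 kcal/mol in electronic energy above the minimum at the reactant end of the path at M06-2X/def2-TZVP//B3LYP-D3(BJ)/def2-SVP in the gas phase.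

And where does the product lie? The calculation gives a reaction energy of 65.6 kcal/mol in electronic energy between the minima at the two ends of the path at B3LYP-D3(BJ)/def2-SVP in the gas phase. Next to it stands a reaction energy of 63.7 kcal/mol in electronic energy between the minima at the two ends of the path at B3LYP/def2-SVP//B3LYP-D3(BJ)/def2-SVP in the gas phase. The third value is a reaction energy of 72.7 kcal/mol in electronic energy between the minima at the two ends of the path at M06-2X/def2-TZVP//B3LYP-D3(BJ)/def2-SVP in the gas phase.

Now the shifts in the barrier. As for the dispersion term, at B3LYP-D3(BJ)/def2-SVP, in electronic energy, the D3(BJ) dispersion term moves the barrier, counted from the minimum at the reactant end of the path, by 0.4 kcal/mol, which counts as about the same. As for the change of functional and basis set, going from B3LYP-D3(BJ)/def2-SVP to M06-2X/def2-TZVP//B3LYP-D3(BJ)/def2-SVP, in electronic energy in the gas phase, raises the barrier, counted from the minimum at the reactant end of the path, by 11.7 kcal/mol.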